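Read as drawn, each partner offers two reacting ends. In `[CH:1]#[N+:6][CH2-:4]` a carbon with one hydrogen, C1, is triple-bonded to N6, which bears the formal positive charge. N6 is also bonded to the methylene end C4, which bears the formal negative charge. Neither end carries any group besides hydrogen. In `C=CC(=O)[CH:8]=[CH2:2]` a carbonyl group links two vinyl groups, and one of these takes part. Its inner carbon C8 sits directly on the carbonyl carbon and carries the acyl group, while its terminal carbon C2 carries two hydrogens.

Two orientations are open. Path 2 joins C1 to C8 and C4 to C2, and its product is `C=CC(=O)[C@H:8]1[CH:1]=[N:6][CH2:4][CH2:2]1`. Path 1 joins C1 to C2 and C4 to C8, and its product is `C=CC(=O)[C@H:8]1[CH2:2][CH:1]=[N:6][CH2:4]1`. On either path the alkene bond between C8 and C2 drops to a single bond. Both products as drawn hold a five-membered ring with a carbon-nitrogen double bond. The products differ in the neighbour of the acyl-bearing carbon: on path 2 this is C1, the carbon of that double bond, and on path 1 it is the methylene carbon C4.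

From the structures alone, the forecaster reasoned that the highest occupied orbital of the three-atom partner would be concentrated on C4, a premise that is probably mistaken, as in this nitrile ylide that orbital is usually held to be largest on C1. It expected the largest lobe of the lowest empty orbital of the alkene to lie on C2. The forecaster argued that pairing these two lobes would favour path 2 and that C1 would then bond to C8. From the same premise about C4, the forecaster reasoned that the pairing of C4 with C8 on path 1 would be a mismatch of orbitals. The forecaster thought that negative charge developing on C8 would be stabilised by the adjacent carbonyl on path 2. The forecaster expected that path 2 would have the lower barrier, and it guessed a figure for the gap between the two.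

Energies are given in electronic energy at ωB97M-V/def2-TZVP//B3LYP-D3(BJ)/def2-SVP in the gas phase, unless something else is named, and a barrier is counted from the separated molecules. The blind forecast that path 2 would have the lower barrier does not hold: the barrier in electronic energy above the separated molecules at ωB97M-V/def2-TZVP//B3LYP-D3(BJ)/def2-SVP in the gas phase on path 1, -1.6 kcal/mol, is lower than that on path 2, -0.2 kcal/mol. On the size of the separation, the blind forecast of 3.0 kcal/mol for the gap by which path 2 would lie below the other, both barriers taken in electronic energy above the separated molecules at ωB97M-V/def2-TZVP//B3LYP-D3(BJ)/def2-SVP in the gas phase, came out 4.4 kcal/mol too large.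

In the calculation, path 1 is favoured over path 2, of the paths computed. Put as one difference, the barrier in electronic energy above the separated molecules at ωB97M-V/def2-TZVP//B3LYP-D3(BJ)/def2-SVP in the gas phase of path 2 lies 1.4 kcal/mol above that of path 1.

What separates the two saddle points in structure? Each has the carbonyl group turned s-cis to the reacting double bond beside it, and the next question is how the two forming bonds stand in each. The bond orders are of Wiberg's kind, in the IAO basis, at B3LYP-D3(BJ)/def2-SVP. C1-C2 at the transition state of path 1, 2.32 Å, is shorter than C4-C8, 2.82 Å, and on average the two forming bonds stand at 16% of their change in bond order at the transition state of path 1. The other orientation pairs the atoms the other way round. C4-C2 at the transition state of path 2, 2.36 Å, is shorter than C1-C8, 2.55 Å, and on average the two forming bonds stand at 21% of their change in bond order at the transition state of path 2.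

How evenly do the two bonds advance within each structure? The synchronicity at the transition state of path 1, 0.64, is smaller than that at the transition state of path 2, 0.74. As for the position along the reaction coordinate, the transition state is early in both paths.

The two products remain to be compared. The reaction energy in electronic energy between the separate, relaxed molecules of the two sides at ωB97M-V/def2-TZVP//B3LYP-D3(BJ)/def2-SVP in the gas phase on path 2, -75.6 kcal/mol, is higher than that on path 1, -76.7 kcal/mol.

Last comes the energy from the geometry optimisation itself: the barrier in electronic energy above the separated molecules at B3LYP-D3(BJ)/def2-SVP in the gas phase on path 1, -4.4 kcal/mol, is lower than that on path 2, -2.8 kcal/mol.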